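`CCO[C:6]1=[C:5](C(=O)OC)[C@@H:7]2CC[C@H:8]1[C:9]2=[O:4]`

A: C7-C9 and C8-C9 are the bonds at stake in `CCO[C:6]1=[C:5](C(=O)OC)[C@@H:7]2CC[C@H:8]1[C:9]2=[O:4]>>CCO[C:6]1=[CH:8]CC[CH:7]=[C:5]1C(=O)OC.[C-:9]#[O+:4]`. Both break, and no new bond joins atoms that were apart.

B: What does C9 do in the reactant?

A: C9 bears O4 and joins C7 to C8 as a one-carbon bridge across a six-membered ring. C5, C6 and two methylene carbons make up the rest of that ring. C6 carries the ethoxy group, and C5 carries the ester group.

B: What kind of step is it?

A: As drawn, from left to right, this step is a cheletropic loss of carbon monoxide from a cyclic ketone to a diene.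

B: And what becomes of the atoms?

A: C9 and O4 leave as carbon monoxide, and C9-O4 rises to a triple bond. In the ring left behind, C7-C5 rises to a double bond, C6-C8 rises to a double bond, and C5-C6 drops to a single bond.

B: Where do the structures for the energies come from?

A: The saddle point and the minima on both sides were optimised at B3LYP-D3(BJ)/def2-SVP in the gas phase. Every other level is a single point on those structures.

B: Then two questions are open. What does each other level do to the barrier, and how high is that barrier at each level?

A: Unless something else is named, barriers are counted from the reactant at its lowest located minimum and given in electronic energy, in the gas phase, at B3LYP-D3(BJ)/def2-SVP.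

B: Begin with the shifts. What happens when only the basis set changes?

A: Set against B3LYP-D3(BJ)/def2-SVP, B3LYP-D3(BJ)/6-31G(d)//B3LYP-D3(BJ)/def2-SVP lowers the barrier, counted from the reactant at its lowest located minimum, by 1.8 kcal/mol; both barriers are in electronic energy in the gas phase.

B: And with the other basis set on that same footing?

A: Set against B3LYP-D3(BJ)/def2-SVP, B3LYP-D3(BJ)/def2-TZVP//B3LYP-D3(BJ)/def2-SVP lowers the barrier, counted from the reactant at its lowest located minimum, by 3.5 kcal/mol; both barriers are in electronic energy in the gas phase.

B: Now a different functional, with a different basis set as well.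

A: Set against B3LYP-D3(BJ)/def2-SVP, M06-2X/6-311+G(d,p)//B3LYP-D3(BJ)/def2-SVP moves the barrier, counted from the reactant at its lowest located minimum, by 0.0 kcal/mol: the two values count as about the same; both barriers are in electronic energy in the gas phase.

B: And the remaining level?

A: Set against B3LYP-D3(BJ)/def2-SVP, ωB97X-D/6-311+G(d,p)//B3LYP-D3(BJ)/def2-SVP raises the barrier, counted from the reactant at its lowest located minimum, by 5.2 kcal/mol; both barriers are in electronic energy in the gas phase.

B: Now the barriers themselves, in that same order.

A: Level after level on the same structures (the saddle point and the minima on both sides, from B3LYP-D3(BJ)/def2-SVP), the barrier in electronic energy above the reactant at its lowest located minimum in the gas phase reads 38.7 kcal/mol at B3LYP-D3(BJ)/def2-SVP, 36.9 kcal/mol at B3LYP-D3(BJ)/6-31G(d), 35.2 kcal/mol at B3LYP-D3(BJ)/def2-TZVP, 38.7 kcal/mol at M06-2X/6-311+G(d,p) and 43.9 kcal/mol at ωB97X-D/6-311+G(d,p).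

B: What separates the two sides of the step, the ketone on one side and the diene with carbon monoxide on the other?

A: The geometry's own level gives a 15.4 kcal/mol reaction energy in electronic energy between the separate, relaxed molecules of the two sides at B3LYP-D3(BJ)/def2-SVP in the gas phase.

B: And the two other basis sets?

A: The calculation gives a 15.3 kcal/mol reaction energy in electronic energy between the separate, relaxed molecules of the two sides at B3LYP-D3(BJ)/6-31G(d)//B3LYP-D3(BJ)/def2-SVP in the gas phase, and then an 8.8 kcal/mol reaction energy in electronic energy between the separate, relaxed molecules of the two sides at B3LYP-D3(BJ)/def2-TZVP//B3LYP-D3(BJ)/def2-SVP in the gas phase.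

B: Which leaves the last two levels.

A: For those, the step comes out with a 9.2 kcal/mol reaction energy in electronic energy between the separate, relaxed molecules of the two sides at M06-2X/6-311+G(d,p)//B3LYP-D3(BJ)/def2-SVP in the gas phase, and with a 14.2 kcal/mol reaction energy in electronic energy between the separate, relaxed molecules of the two sides at ωB97X-D/6-311+G(d,p)//B3LYP-D3(BJ)/def2-SVP in the gas phase.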